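`CC[C:3](=[C:9]=[O:5])[C:7](C)=[O:4].C1C[C:8](=[O:2])C1`

Student: What happens when this ketene meets the ketone in the four-membered ring, and how hard is it for the two to join?

Tutor: Start with what the drawing gives you. C3 carries the ethyl group and sits between two carbons: C9, the ketene carbon with O5 on it, and C7, which bears a methyl group and the carbonyl oxygen O4. The other molecule is a ketone in a four-membered ring. Its carbonyl carbon is C8 and its oxygen is O2. The whole reaction reads `CC[C:3](=[C:9]=[O:5])[C:7](C)=[O:4].C1C[C:8](=[O:2])C1>>CC[C:3]1=[C:7](C)[O:4][C:8]2(CCC2)[O:2][C:9]1=[O:5]`.

Two bonds form: O4-C8 and C9-O2. C7-C3 rises to a double bond, while O4-C7, C3-C9 and C8-O2 each drop to a single bond. The drawn product holds a six-membered ring that shares one carbon with the four-membered ring. As drawn, from left to right, this step is a [4+2] cycloaddition of an alpha-oxoketene with a carbonyl compound to a 1,3-dioxin-4-one.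

Now, what could you guess from the structures alone? Here is what a blind forecaster thought. The forecaster judged C9 to be strongly electrophilic. It reasoned that O2 should be an available nucleophile. The forecaster expected C9-O2 to change ahead of O4-C8. It pictured one saddle on a path in two stages. The forecaster inferred that one bond would be advanced at the saddle while the other would be hardly started. It concluded that the overall progress would be intermediate, and it called the transition state central. The forecaster thought that ketones should be poorer partners than aldehydes. It thought that this ring ketone should be more electrophilic than an ordinary one. From those two points it guessed a figure for the barrier.

Now to the calculation. On the energies, barriers are counted from the complex of the two partners; unless something else is named they are given in electronic energy, in the gas phase, at B3LYP-D3(BJ)/def2-SVP. Bond orders are Wiberg bond orders in the IAO basis.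

Keep your eye on the atom pairs O4-C8 and C9-O2. Our opening point on the path is this one: at 3% of the stretch of the path in which the bonds change the electronic energy at B3LYP-D3(BJ)/def2-SVP in the gas phase is 7.9 kcal/mol above the complex of the two partners, with O4-C8 at 2.52 Å (bond order 0.03), C9-O2 at 2.40 Å (0.07).

Where on the path does the transition state lie? The transition state comes at 38% of the stretch of the path in which the bonds change. As for its character, the blind forecast that the transition state would be central does not hold: judged by how far the bond changes have come at the transition state, 20% on average (under 40% early, over 60% late), the transition state is early; the per cent of the stretch says where it lies on the way, which is another measure.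

How high is the climb to it? The calculation gives a 12.1 kcal/mol barrier in electronic energy above the complex of the two partners at ωB97M-V/def2-TZVP//B3LYP-D3(BJ)/def2-SVP in the gas phase. Along the path itself the figure is a 9.6 kcal/mol barrier in electronic energy above the complex of the two partners at B3LYP-D3(BJ)/def2-SVP in the gas phase. The blind forecast of 17.0 kcal/mol for the barrier in electronic energy above the complex of the two partners at B3LYP-D3(BJ)/def2-SVP in the gas phase lies 7.4 kcal/mol over the calculated value.

Do C9-O2 and O4-C8 change together or one after the other? The blind forecast that C9-O2 would change before O4-C8 along the path has the numbers leaning in its favour: they put C9-O2 ahead, though not by enough on every measure for a firm call.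

And how many stages does the path have? The forecast that the path would run in two stages does not hold: along the path the bonds change in one stage.

Return now to O4-C8 and C9-O2 at a second point: at 75% of the stretch of the path in which the bonds change the electronic energy at B3LYP-D3(BJ)/def2-SVP in the gas phase is 2.5 kcal/mol below the complex of the two partners, with O4-C8 at 1.78 Å (bond order 0.59), C9-O2 at 1.54 Å (0.75). The point at 75% of that stretch is not the path's end: its energy stands 20.2 kcal/mol above the minimum at the product end of the path. Overall the calculation finds a -22.7 kcal/mol reaction energy in electronic energy between the minima at the two ends of the path at B3LYP-D3(BJ)/def2-SVP in the gas phase.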